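Two bonds have to be made in `C/[N+:7]([CH2-:8])=[CH:5]/C#N.CN(C)C(=O)[CH:2]=[CH2:6]>>CN(C)C(=O)[C@@H:2]1[CH2:8][N:7](C)[C@H:5](C#N)[CH2:6]1`: C5-C6 forms and C8-C2 forms. The step drawn here, read from left to right, is a 1,3-dipolar cycloaddition of an azomethine ylide to an alkene. The list of bonds to be broken is empty: each starting molecule stays whole, and the two are joined in the same step. Within the alkene, C6-C2 drops to a single bond.

The ylide `[CH2-:8]/[N+:7](C)=[CH:5]\C#N` supplies a chain of three atoms: C8, N7 and C5. N7 stands in the middle, bears a methyl group and a formal positive charge, and is drawn with a double bond to C5. C8 is a methylene end with two hydrogens and a formal negative charge, and it is joined to N7 by a single bond. C5, the other end of the chain, carries one hydrogen and a cyano group. Of the two carbon ends of the ylide, then, C5 alone bears a substituent beyond hydrogen.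

The alkene `[CH2:6]=[CH:2]C(=O)N(C)C` supplies two atoms. C6 is a terminal methylene with two hydrogens. C2 carries one hydrogen and the dimethylamide group, attached through its carbonyl carbon, so the carbonyl group stands directly on C2 and the amide nitrogen, with its two methyl groups, stands one atom further out.

The two new bonds pair these ends crosswise. C5-C6 joins the cyano-bearing carbon to the unsubstituted methylene of the alkene, and C8-C2 joins the unsubstituted methylene of the ylide to the amide-bearing carbon. Each new bond therefore links one substituted carbon to one methylene.

The product `CN(C)C(=O)[C@H:2]1[CH2:6][C@@H:5](C#N)[N:7](C)[CH2:8]1` is a five-membered ring of four carbons and one nitrogen, which runs C2, C8, N7, C5, C6 and back to C2. The dimethylamide group remains on C2, the methyl group on N7 and the cyano group on C5, while C6 and C8 are ring methylene groups. C6 lies between the two substituted carbons, C2 and C5, both of which are drawn as stereocentres. N7 now has three single bonds, and the product bears no formal charges. The transition state of this step has the exo shape, with the amide carbonyl group s-cis to the reacting C6-C2 double bond.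

Counted from the complex of the two partners, the energies are electronic, at B3LYP-D3(BJ)/def2-SVP in the gas phase; how far a bond has come is measured by the share made of its change in Wiberg bond order from end to end of the path. 2.9 kcal/mol is the barrier, -46.8 kcal/mol the reaction energy. At the saddle point C5-C6 measures 2.38 Å (bond order 0.29) and C8-C2 measures 2.48 Å (bond order 0.23). There the two forming bonds have come 25% of their way on the mean; in its class, 258 steps computed alike, the median is 27% and eight of ten lie between 20% and 30%: this step lies inside that span. Of these steps the half with a reaction energy of -43.0 kcal/mol or under has its saddle points at a median of 26%, the other half at 27%: within a point of each other: in this class the two halves do not part; this step is of the more downhill half. Three classes, computed alike and ordered by their median reaction energies, each with that median and, behind it, the median of how far the bonds have come at its saddle points: this step's own class, 258 steps: -43.0 kcal/mol, 27%; 90 steps of the kind a Wolff rearrangement: -23.2 kcal/mol, 40%; 34 steps of the kind a Nazarov cyclisation: -2.8 kcal/mol, 45%. Within 7 points of the median of this step's class: there lie eight of ten or more of its steps, and so much a next step of the class has to allow for. This step's reaction energy is better taken from ωB97M-V/def2-TZVP, which on the same geometries gives -55.9 kcal/mol. At ωB97M-V/def2-TZVP the median reaction energy for this step's class would be about -52 kcal/mol in place of -43.0 kcal/mol. At ωB97M-V/def2-TZVP the median reaction energy for the Wolff rearrangement would be about -33 kcal/mol in place of -23.2 kcal/mol.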